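`Cl[C:6]1=[CH:9][CH:5]=[CH:8]C1.C[CH:4]=[O:2]`

One group separates the two reactions: the methyl group on C4 of `CC=O` is replaced by a trifluoromethyl group in `O=CC(F)(F)F`. The other partner, `ClC1=CC=CC1`, stays the same, and the methyl case runs as `Cl[C:6]1=[CH:9][CH:5]=[CH:8]C1.C[CH:4]=[O:2]>>C[C@H:4]1[C@H:8]2C[C@:6](Cl)([CH:9]=[CH:5]2)[O:2]1`. Before any energy, what does the drawing settle? C4 is a reacting atom: C8-C4 forms there, and the group sits directly on it. C6-O2 forms at O2, the neighbour of C4. In the same step, C9-C6 drops to a single bond, C8-C5 drops to a single bond, C5-C9 rises to a double bond and C4-O2 drops to a single bond.

Three things are open. Does the change touch the barrier at all? If so, by how much? And does it reach the bond at the group's own carbon, the bond at the neighbouring oxygen, or both?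

All energies here need one convention: the level is ωB97M-V/def2-TZVP//B3LYP-D3(BJ)/def2-SVP in the gas phase and the energies are given in electronic energy, unless something else is named; a barrier is counted from the separated molecules. Each member's transition state is the exo one; the endo paths are not compared here. On the first open matter, going from the methyl member to the trifluoromethyl member lowers the barrier in electronic energy above the separated molecules at ωB97M-V/def2-TZVP//B3LYP-D3(BJ)/def2-SVP in the gas phase by 10.0 kcal/mol, from 22.2 kcal/mol to 12.2 kcal/mol.

A barrier is one number, and a sceptic wants the structures behind it. A definition comes next: the bond orders are of Wiberg's kind, in the IAO basis, at B3LYP-D3(BJ)/def2-SVP.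

Start at the group's own carbon and ask how long the forming bonds are. The methyl member shows 1.94 Å for C8-C4 and 2.11 Å for C6-O2 at the transition state of the methyl member, and the trifluoromethyl member shows 1.93 Å for C8-C4 and 2.22 Å for C6-O2 at the transition state of the trifluoromethyl member. Set side by side, the two members are about the same in the C8-C4 distance and the mean share of their change in bond order that the two forming bonds have made, all at the transition state.

What about the bond at the oxygen? C6-O2 at the transition state of the methyl member, 2.11 Å, is shorter than that bond at the transition state of the trifluoromethyl member, 2.22 Å.

Which new bond has come further within each member? At the transition state of the methyl member, C6-O2 is less advanced than C8-C4, and C8-C4 is further along than C6-O2 at the transition state of the trifluoromethyl member.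

How evenly do the two bonds change? The synchronicity at the transition state of the methyl member, 0.75, is larger than that at the transition state of the trifluoromethyl member, 0.66.

Where does the saddle point stand along the path? In the calculation, the transition state is central in both members.

Where does the step end? On the computed products, the reaction energy in electronic energy between the separate, relaxed molecules of the two sides at ωB97M-V/def2-TZVP//B3LYP-D3(BJ)/def2-SVP in the gas phase for the trifluoromethyl member, -20.8 kcal/mol, is lower than that for the methyl member, -12.1 kcal/mol.

How far does the barrier comparison hang on the method? The geometry's own functional offers a second view: the barrier in electronic energy above the separated molecules at B3LYP-D3(BJ)/def2-SVP in the gas phase for the trifluoromethyl member, 7.4 kcal/mol, is lower than that for the methyl member, 18.9 kcal/mol.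

Does the barrier go along with the C6-O2 distance here?

In this pair the lower barrier in electronic energy above the separated molecules at ωB97M-V/def2-TZVP//B3LYP-D3(BJ)/def2-SVP in the gas phase goes with the longer C6-O2 distance at the transition state.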